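`O=[C:6]=[CH:8]/[CH:3]=[CH:2]\[CH:1]=[CH2:7]`

What does a propyl group on C8 do to the ring closure of `[CH2:7]=[CH:1]/[CH:2]=[CH:3]\[CH:8]=[C:6]=O`, to its barrier, to its transition state and to the place where the step ends?

The single change is one group: the hydrogen on C8 of the hydrogen member is a propyl group in `C=C/C=C\C(=C=O)CCC`. The two members run the same closure, `O=[C:6]=[CH:8]/[CH:3]=[CH:2]\[CH:1]=[CH2:7]>>O=[C:6]1[CH2:7][CH:1]=[CH:2][CH:3]=[CH:8]1` in the one and `CCC[C:8](/[CH:3]=[CH:2]\[CH:1]=[CH2:7])=[C:6]=O>>CCC[C:8]1=[CH:3][CH:2]=[CH:1][CH2:7][C:6]1=O` in the other. Read off the drawn structures, the open chain ends at C7 and at C6, the carbon that carries the oxygen, and C6-C7 is the one new bond; it closes the ring. Along the chain the double bonds shift: C6-C8 drops to a single bond, C8-C3 rises to a double bond, C3-C2 drops to a single bond, C2-C1 rises to a double bond and C1-C7 drops to a single bond. C8 forms no new bond as drawn. The varied group stands next to C6, an atom that gains a bond, and on an atom shared by two of the shifting bonds.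

Three questions are open. How high is the barrier in each member? What becomes of the new bond at each transition state? Where does each step end?

Energies are given in electronic energy at ωB97M-V/def2-TZVP//B3LYP-D3(BJ)/def2-SVP in the gas phase, unless something else is named, and a barrier is counted from the reactant at its lowest located minimum. For the barrier, from the hydrogen member to the propyl member the barrier in electronic energy above the reactant at its lowest located minimum at ωB97M-V/def2-TZVP//B3LYP-D3(BJ)/def2-SVP in the gas phase goes down by 1.6 kcal/mol, from 13.8 kcal/mol to 12.2 kcal/mol.

Now the two transition states, and the bond to ask about is the forming one, C6-C7, which starts at the neighbour of C8. Bond orders are Wiberg bond orders in the IAO basis, at B3LYP-D3(BJ)/def2-SVP. Set side by side, the share of its change in bond order that C6-C7 has made at the transition state of the hydrogen member, 27%, and that at the transition state of the propyl member, 25%, are about the same. Where do the two saddle points stand on the path as a whole? The transition state is early in both members.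

Both products are six-membered rings, `O=C1C=CC=CC1` and `CCCC1=CC=CCC1=O`. For the energy of the whole step, the reaction energy in electronic energy between the separate, relaxed molecules of the two sides at ωB97M-V/def2-TZVP//B3LYP-D3(BJ)/def2-SVP in the gas phase for the propyl member, -30.3 kcal/mol, is lower than that for the hydrogen member, -26.1 kcal/mol.

How far does the effect on the barrier hang on the level of theory? At the level used for the geometries, the barrier in electronic energy above the reactant at its lowest located minimum at B3LYP-D3(BJ)/def2-SVP in the gas phase for the propyl member, 9.6 kcal/mol, is lower than that for the hydrogen member, 11.3 kcal/mol.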